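The forecaster in this case could see the structures, the bonds that change, the level of theory, the medium and the question asked; it could see no number of the calculation. The reaction before it was `C[C:6](=[CH2:4])[C:9](F)=[CH2:2].FC(F)(F)c1cccc([CH:1]=[O:8])c1>>C[C:6]1=[C:9](F)[CH2:2][O:8][C@@H:1](c2cccc(C(F)(F)F)c2)[CH2:4]1`. The step drawn here, read from left to right, is a hetero-Diels-Alder reaction of a diene with a heterodienophile. Partner A is `[CH2:4]=[C:6](C)[C:9](=[CH2:2])F`, which bears C2, C4, C6 and C9, and partner B is `[O:8]=[CH:1]c1cccc(C(F)(F)F)c1`, which bears C1 and O8.

Read off the drawing, C4-C1 and C2-O8 are the two new bonds, and a ring of six atoms closes in the product. C6-C9 rises to a double bond, while C4-C6 and C9-C2 drop to single bonds and C1-O8 drops to a single bond. The methyl group stands on C6, the fluorine stands on C9, and the trifluoromethyl group stands on the aryl ring attached to C1.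

The forecaster reasoned that the polarized carbonyl would make C1 the electrophilic end. It thought the trifluoromethyl group would sharpen that electrophilicity. The methyl group on C6 was thought to raise the nucleophilicity of C4. The fluorine on C9 was thought to make C2 a less nucleophilic terminus. The forecaster concluded that C4-C1 would be the tighter contact at the transition state, and it expected C2-O8 to be much longer. The forecaster reasoned that a carbonyl would be a poor dienophile without a Lewis acid, and it thought the trifluoromethyl group would lower that cost somewhat. Despite the difference between the two contacts, the forecaster expected a transition state central in character.

The calculation now takes over. The path runs in one stage. For all that comes next, unless something else is named, an energy here is an electronic energy at ωB97M-V/def2-TZVP on geometries from B3LYP-D3(BJ)/def2-SVP in the gas phase and a barrier is counted from the separated molecules. Two barriers can be quoted for this saddle point. One is a barrier that comes to 19.8 kcal/mol in electronic energy above the separated molecules at B3LYP-D3(BJ)/def2-SVP in the gas phase. The other is a barrier that comes to 25.4 kcal/mol in electronic energy above the separated molecules at ωB97M-V/def2-TZVP//B3LYP-D3(BJ)/def2-SVP in the gas phase. The blind forecast of 27.5 kcal/mol for the barrier in electronic energy above the separated molecules at ωB97M-V/def2-TZVP//B3LYP-D3(BJ)/def2-SVP in the gas phase lies 2.1 kcal/mol over the calculated value. Over the whole step the calculation arrives at a reaction energy that comes to -24.3 kcal/mol in electronic energy between the separate, relaxed molecules of the two sides at ωB97M-V/def2-TZVP//B3LYP-D3(BJ)/def2-SVP in the gas phase.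

The cost of bending each molecule into its transition-state shape is the next question. The electronic distortion energy of partner B at B3LYP-D3(BJ)/def2-SVP in the gas phase, 14.4 kcal/mol, is smaller than that of partner A, 28.8 kcal/mol. Set against that stands an electronic interaction energy of -23.3 kcal/mol between the two distorted partners at the transition state at B3LYP-D3(BJ)/def2-SVP in the gas phase. The frontier orbitals of the separated partners come next. The gap from the HOMO of partner A to the LUMO of partner B at B3LYP-D3(BJ)/def2-SVP, 4.2 eV, is smaller than the gap from the HOMO of partner B to the LUMO of partner A at B3LYP-D3(BJ)/def2-SVP, 6.5 eV.

That leaves the geometry, beginning with the two bonds that the product contains. The new carbon-carbon bond settles at a C4-C1 distance of 1.53 Å at the product end of the path, and the optimised transition state has a C4-C1 distance of 2.02 Å at the transition state. As to the carbon-carbon contact, the forecast of 2.02 Å for C4-C1 is exactly the calculated value and counts as a hit. The new carbon-oxygen bond comes out as a C2-O8 distance of 1.41 Å at the product end of the path, and the optimised transition state has a C2-O8 distance of 1.99 Å at the transition state. The forecast of 2.45 Å for C2-O8 is 0.46 Å longer than the calculated value.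

Next comes the bonding itself, and by bond order is meant the Wiberg bond order in the IAO basis, by charge the IAO charge, at B3LYP-D3(BJ)/def2-SVP. In the forming bonds the calculation locates a bond order of 0.49 for C4-C1 at the transition state and a bond order of 0.39 for C2-O8. Within partner A it has a bond order of 1.37 for C6-C9, a bond order of 1.34 for C4-C6 and a bond order of 1.42 for C9-C2. Partner B has a bond order of 1.39 for C1-O8. The charge on each partner is the next item. Partner A has given up 0.24 e of charge at the transition state, and partner B has taken up 0.24 e of charge at the transition state. C4-C1 has made 49% of its change in bond order at the transition state, and C2-O8 has made 40% of its change in bond order. The two forming bonds have made 45% of their change in bond order on average, alongside a synchronicity of 0.90 at the transition state. On the look of the transition state as a whole, the blind forecast that the transition state would be central holds: the saddle point is central.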